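The bonds at stake in `c1ccc(-n2cc(C(NCC(C)C)=O)c(=O)c3c2[n:8]ccc3)cc1Br.C[CH2:1][Br:7]>>C(C)(CNC(=O)c1c(c2ccc[n+:8](c2n(-c2cccc(c2)Br)c1)[CH2:1]C)=O)C.[Br-:7]` are N8-C1, which forms, and C1-Br7, which breaks. In kind, the step is a displacement of halide from an alkyl halide by a pyridine-type ring nitrogen.

N8 is the ring nitrogen of the substrate, bonded to no alkyl group in the reactant. C1 is the methylene carbon of the bromoethane, bonded to Br7. Both reactants are neutral. In the products N8 carries a positive formal charge, and Br7 stands apart as bromide with a negative formal charge. How high does the saddle point between these two sides lie? To which kind of energy and which zero does a quoted barrier belong?

The height needs a convention: gas-phase electronic energy is meant, measured from the isolated molecules, save where noted. Both energies and geometries were computed with OrbMol v2 (a neural network potential). This step has a barrier of 35.3 kcal/mol, in electronic energy, above the isolated molecules. The path began from one initial conformer.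

Where does the barrier stand once free energy replaces the bare electronic energy? The free energy here treats low modes after Grimme: each vibration's entropy lies between that of a harmonic oscillator and that of a free rotor, the softer the vibration the closer to the rotor, while zero-point energy and enthalpy stay harmonic. Free energy (298 K and 1 atm, low modes after Grimme) in place of electronic energy lifts the barrier measured from the isolated molecules by 14.1 kcal/mol. The step now has a barrier of 49.4 kcal/mol, in free energy, above the separated molecules.

Which other zero can the count use? The two partners can also be taken as one pair. Return now to electronic energy. The saddle point has a barrier of 41.2 kcal/mol, in electronic energy, above the two partners' complex. Counting from the partners' complex instead of the separate molecules puts 5.9 kcal/mol on the electronic barrier.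

And the free energy, counted from that same pair? The saddle point has a barrier of 42.6 kcal/mol, in free energy, above the complex of the two partners. The potential mimics ωB97M-V with def2-TZVPD.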